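Let us start with the bonds, and you can follow them on the labelled reaction `CC([C:2](N)=[O:1])[CH:5]([NH2:3])[CH2:8]O>>[H]/[N:3]=[CH:5]/C(C)[C:2](N)([OH:1])[CH2:8]O`. Two bonds are made: C8-C2 forms, and O1-H3 forms. Two bonds are given up: C5-C8 breaks, and N3-H3 breaks. What is left to tidy up? C5-N3 rises to a double bond, and C2-O1 drops to a single bond.

Now read the reactant `CC([C:2](N)=[O:1])[CH:5]([NH2:3])[CH2:8]O` as a chemist reads it. C8 is the methylene carbon that carries the hydroxyl group, and it is attached to C5, the carbon that bears the amino group. C2 is the carbonyl carbon of the amide. So the hydroxymethyl group leaves one carbon and arrives at the other, while H3 passes from the amine nitrogen to the carbonyl oxygen. What do you get? The product `[H]/N=C/C(C)C(N)(O)CO`, with an imine at one end and, at the other, a carbon that holds an amino group, a hydroxyl group and the hydroxymethyl group.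

How are the reacting atoms arranged at the saddle point? They form a ring of six atoms.

Here are the open questions. How high is the barrier for such a step? And how does the number depend on the level at which you ask? A word on conventions is due now: what follows is electronic energy at B3LYP-D3(BJ)/def2-SVP in the gas phase wherever nothing else is named, with each barrier counted from the minimum at the reactant end of the path. The saddle point and the minima on both sides were optimised there, and each further level is a single point on those structures.

For the climb, the calculation finds a barrier in electronic energy above the minimum at the reactant end of the path at B3LYP-D3(BJ)/def2-SVP in the gas phase that comes to 74.3 kcal/mol. Across the whole step it gives a reaction energy in electronic energy between the minima at the two ends of the path at B3LYP-D3(BJ)/def2-SVP in the gas phase that comes to 25.3 kcal/mol.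

Take the next level by name. There you meet a barrier in electronic energy above the minimum at the reactant end of the path at M06-2X/def2-TZVP//B3LYP-D3(BJ)/def2-SVP in the gas phase that comes to 80.3 kcal/mol. As for the difference, going from B3LYP-D3(BJ)/def2-SVP to M06-2X/def2-TZVP//B3LYP-D3(BJ)/def2-SVP, in electronic energy in the gas phase, raises the barrier, counted from the minimum at the reactant end of the path, by 6.0 kcal/mol. The two ends of the path are separated by a reaction energy in electronic energy between the minima at the two ends of the path at M06-2X/def2-TZVP//B3LYP-D3(BJ)/def2-SVP in the gas phase that comes to 22.8 kcal/mol.

And the third level? The computed result is a barrier in electronic energy above the minimum at the reactant end of the path at ωB97M-V/def2-TZVP//B3LYP-D3(BJ)/def2-SVP in the gas phase that comes to 79.7 kcal/mol. The step as a whole comes with a reaction energy in electronic energy between the minima at the two ends of the path at ωB97M-V/def2-TZVP//B3LYP-D3(BJ)/def2-SVP in the gas phase that comes to 23.1 kcal/mol. Set against the starting level, going from B3LYP-D3(BJ)/def2-SVP to ωB97M-V/def2-TZVP//B3LYP-D3(BJ)/def2-SVP, in electronic energy in the gas phase, raises the barrier, counted from the minimum at the reactant end of the path, by 5.4 kcal/mol.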